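Which bonds have to be made and broken in `[H]/N=[CH:3]/[C:5](N)=[CH:7]\C>>C[CH2:7][C:5](N)=[C:3]=N`? A class here gathers steps in which the same bonds change; in this step a carbon-hydrogen bond forms, a carbon-hydrogen bond breaks, a carbon-carbon single bond becomes a double bond and a carbon-carbon double bond becomes a single bond; its fellow members are steps that start from one molecule, from a public data set, recomputed here. Membership goes by the changing bonds and by which of them share an atom, not by what else the molecule bears; the largest member has 8 non-hydrogen atoms.

You make C7-H3 and you break C3-H3, and H3 is the same hydrogen in both. What does the reactant look like at these atoms? It is an open chain with a carbon-nitrogen double bond at one end: the nitrogen carries a hydrogen, and C3, the carbon of that double bond, carries H3. C3 is joined by a single bond to C5. C5 bears an amino group and a double bond to C7, and C7 bears one hydrogen and a methyl group. Where does H3 end up? On C7, the carbon two bonds away from C3 along the chain. Which other bonds change? C5-C3 rises to a double bond, and C5-C7 drops to a single bond. What is new in the product? C3 now bears no hydrogen and stands between two double bonds, one to C5 and one to the nitrogen. C7 now bears two hydrogens and the methyl group. At the saddle point, the reacting atoms C3, C5, C7 and H3 form a ring of four atoms.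

In this class one molecule passes through the saddle point; its barriers here are measured from the minimum at the reactant end of the path, at B3LYP-D3(BJ)/def2-SVP, gas phase, on that level's own geometries and harmonic frequencies. Zero-point energy is what a molecule's vibrations keep at absolute zero; a barrier takes in its change from starting point to saddle point. The electronic barrier of this step, 72.2 kcal/mol, becomes 67.9 kcal/mol with zero-point energy: the correction amounts to -4.3 kcal/mol. Over 194 counted steps of the class: a median correction of -4.1 kcal/mol, -4.6 kcal/mol to -3.4 kcal/mol for four in five; this step's correction lies inside that range. An estimate for a further step of the class: its electronic barrier with 4.1 kcal/mol taken off, give or take 0.7 kcal/mol; at least four counted steps in five bear that out. Here: 68.1 kcal/mol with the median correction, 67.9 kcal/mol by the calculation: 0.2 kcal/mol apart, inside the margin.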